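Let us put the reactant on the board, `C[N:1]([C:9]#N)/[C:6](N)=[C:5](\C)O`, and read off what sits where. N1 carries a methyl group and the cyano group, whose carbon is C9. N1 is bonded to C6, and C6 bears an amino group. C6 is drawn with a double bond to C5, and C5 carries a methyl group and a hydroxyl group. Beside it we draw the product, `C/[N:1]=[C:6](\N)[C@@:5](C)(O)[C:9]#N`. There the cyano group stands on C5, which now has four different neighbours, and N1 keeps only its methyl group and C6.

Which bonds have to change between the two drawings? N1-C9 breaks. C5-C9 forms. C5-C6 drops to a single bond, and C6-N1 rises to a double bond. The cyano group changes its place from one terminus of the three-atom unit N1, C6, C5 to the other. The reacting atoms N1, C6, C5 and C9 form a ring of four atoms at the transition state.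

What would one say from the structures alone? A forecaster who saw no number reasoned that the amino group and the cyanamide nitrogen feed electron density toward C5, so that C5 should be a nucleophilic carbon facing the nitrile carbon. It reasoned that the cyano carbon could bond sideways to both termini at once. The forecaster judged a four-centre shift to be costly, and it thought that the donor groups would ease the cost somewhat. For the saddle point the forecaster pictured the cyano group as a fragment kept between a cation-like amidine part and a carbanion-like carbon. The old bond to nitrogen was therefore expected to be largely gone and the new bond to carbon only partly made. Both distances were expected to be stretched, with the one to carbon expected to be the slightly longer of the two.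

Now the saddle point itself. The calculation gives lengths of 1.46 Å for N1-C9 and 1.95 Å for C5-C9 at the transition state. On the breaking bond: the forecast of 1.98 Å for N1-C9 is 0.52 Å longer than the calculated value. On the forming bond: the forecast of 2.10 Å for C5-C9 is 0.15 Å longer than the calculated value and counts as a hit.

Distances are one view; how much bonding is there at each contact? A word on terms: by bond order is meant the Wiberg bond order in the IAO basis, by charge the IAO charge, at B3LYP-D3(BJ)/def2-SVP on the data set's geometries. The calculation gives N1-C9 with a bond order of 0.90 at the transition state and C5-C9 with a bond order of 0.45. As shares of the whole change: N1-C9 has made 17% of its change in bond order, and C5-C9 has made 44% of its change in bond order. On the two changing bonds: the blind forecast that N1-C9 would be further along than C5-C9 at the transition state does not hold: at the transition state, C5-C9 is further along than N1-C9. The backbone of the ring shows C5-C6 with a bond order of 1.11 at the transition state and C6-N1 with a bond order of 1.34. Which side does this picture look like? We note that on average the two forming and breaking bonds stand at 30% of their change in bond order, and this is an early transition state.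

Is the cyano carbon a charged fragment between its two partners? The calculation puts 0.12 e on C9 at the transition state, 0.06 e on C5 and -0.13 e on N1. By this measure the forecast of a carbanion-like carbon does not hold: C5 is slightly positive.

Only now do we ask how high the climb is. For the energies our convention is this: barriers are counted from the reactant as the data set optimised it on its own; unless something else is named they are given in electronic energy, in the gas phase, at B3LYP-D3/TZVP. The energies are the RGD1 data set's own, at B3LYP-D3/TZVP; the set assigned the saddle point to this reaction with a trained classifier and reports no path followed from it at a DFT level; bond orders and charges are ours, at B3LYP-D3(BJ)/def2-SVP on the data set's geometries. The data set lists this step in the opposite direction: the side told here as the reactant is the one that it lists as the product, and the barrier told here is counted from the data set's own energies of the saddle point and of that side. For the step as we have drawn it the calculation gives a barrier in electronic energy at B3LYP-D3/TZVP in the gas phase (above the reactant as the data set optimised it on its own) that comes to 45.2 kcal/mol. On the barrier: the blind forecast of 38.0 kcal/mol for the barrier in electronic energy at B3LYP-D3/TZVP in the gas phase (above the reactant as the data set optimised it on its own) lies 7.2 kcal/mol under the calculated value. How do the two sides compare? The calculation gives a reaction energy of -11.3 kcal/mol in electronic energy at B3LYP-D3/TZVP in the gas phase (between the molecules of the two sides, each as the data set optimised it on its own). For the way back, with the cyano group returning from C5 to N1, it gives a reverse barrier in electronic energy at B3LYP-D3/TZVP in the gas phase (above the product as the data set optimised it on its own) that comes to 56.5 kcal/mol.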